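I start with what is drawn. The reactant is `FC(F)(F)O[C:3]1=[CH:9][C@H:8]2CC[C@@H:4]1[C:7]2=[O:6]`. C7 carries the carbonyl oxygen O6 and is bonded to two ring carbons, C4 and C8. C3 carries the trifluoromethoxy group and is double-bonded to C9. C4 sits next to C3. C8 sits next to C9. On the other side, C4 and C8 are joined through two methylene groups.

Now the products: `[O+:6]#[C-:7]` and `FC(F)(F)O[C:3]1=[CH:4]CC[CH:8]=[CH:9]1`. C7 and O6 leave as carbon monoxide. For that, C4-C7 breaks. And C8-C7 breaks. What remains is a ring with two double bonds. C3-C4 rises to a double bond. C8-C9 rises to a double bond. C9-C3 drops to a single bond. C7-O6 rises to a triple bond. That is the whole bookkeeping.

What would one expect from this alone? The forecaster reasoned that such a bridged ketone with an alkene across the ring should give up carbon monoxide readily. It reasoned that the product would gain a conjugated diene and a very stable free molecule, so the barrier should be low. The forecaster thought that a strongly energy-releasing change should put the transition state early. On the two breaking bonds, the forecaster argued that the oxygen on C3 could donate into the developing C3-C4 double bond. It expected C4-C7 to lengthen ahead of C8-C7 for that reason. The forecaster pictured one transition state and no intermediate, so the path should run in one stage.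

Now I walk the path. I need conventions before any number. For the energies: unless something else is named, an energy here is an electronic energy at B3LYP-D3(BJ)/def2-SVP in the gas phase, and a barrier is counted from the minimum at the reactant end of the path. For the bonds: bond orders are Wiberg bond orders in the IAO basis and charges are IAO charges.

I look at the two bonds from C7 partway up the climb. In the calculation, 25% into the stretch of the path in which the bonds change, the electronic energy at B3LYP-D3(BJ)/def2-SVP in the gas phase stands at 24.1 kcal/mol above the minimum at the reactant end of the path; C8-C7 is 1.84 Å long (bond order 0.70), C4-C7 is 1.88 Å long (0.66).

Next question: how high is the top? The computed path shows a barrier in electronic energy above the minimum at the reactant end of the path at B3LYP-D3(BJ)/def2-SVP in the gas phase that comes to 32.8 kcal/mol. A single-point check on the same geometry yields a barrier in electronic energy above the minimum at the reactant end of the path at ωB97M-V/def2-TZVP//B3LYP-D3(BJ)/def2-SVP in the gas phase that comes to 35.9 kcal/mol. On the height, then: the blind forecast of 17.0 kcal/mol for the barrier in electronic energy above the minimum at the reactant end of the path at B3LYP-D3(BJ)/def2-SVP in the gas phase lies 15.8 kcal/mol under the calculated value.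

Where on the path does that top lie? The transition state comes at 48% of the stretch of the path in which the bonds change. As for its position, the blind forecast that the transition state would be early does not hold: judged by how far the bond changes have come, the transition state is central.

Which of the two bonds from C7 goes when? I check the midpoints of their change. C4-C7 reaches half of its change at 43% of the stretch of the path in which the bonds change. C8-C7 reaches half of its change at 44% of that stretch. Regarding the sequence, the blind forecast that C4-C7 would change before C8-C7 along the path does not hold: along the path C4-C7 and C8-C7 change together.

How many stages does the path have? The forecast that the path would run in one stage holds: the path has a single stage.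

Last, I go to the product end and look at how C7 stands to C4 and C8 there. Near the close of the stretch, 97% into the stretch of the path in which the bonds change, the electronic energy at B3LYP-D3(BJ)/def2-SVP in the gas phase stands at 17.5 kcal/mol above the minimum at the reactant end of the path; C8-C7 is 2.63 Å long (bond order 0.05), C4-C7 is 2.63 Å long (0.06).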